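Which bonds have to be made and broken in the step `[N-:8]=[N+:3]=[O:5].CC(=O)[C:1]1=[CH:9]C(=O)C=CC1=O>>CC(=O)[C@@:1]12C(=O)C=CC(=O)[C@@H:9]1[O:5][N:3]=[N:8]2`, and what margin belongs on a further step of its class?

As drawn, from left to right, this step is a 1,3-dipolar cycloaddition of nitrous oxide to an alkene.

Two bonds have to be made, O5-C9 and N8-C1. None has to be broken outright: O5-N3 drops to a single bond, and C9-C1 drops to a single bond. Nitrous oxide is drawn as a chain of three atoms, with a formal negative charge on the terminal N8, a formal positive charge on the central N3, and the terminal O5 uncharged. The other reactant is an acetylbenzoquinone: a ring of six carbons with two ketone carbonyl groups opposite each other. Its reacting double bond is C9-C1. C1 carries the acetyl group and is bonded to one ring carbonyl carbon; C9 carries a hydrogen and is bonded to the other ring carbonyl carbon. The product is one molecule of two fused rings, in which a new five-membered ring shares an edge with the six-membered carbon ring. The new ring runs through C1, C9, O5, N3 and N8, with a double bond between N3 and N8, and neither nitrogen has a formal charge. C1 now bears the acetyl group and N8; C9 bears its hydrogen and O5. Both C1 and C9 are drawn as stereocentres.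

Electronic energies in the gas phase are used throughout; reaction energies are differences between the separate, relaxed molecules of the two sides; both levels are run on one set of geometries, from B3LYP-D3(BJ)/def2-SVP.

For this step the calculation gives a reaction energy of 3.8 kcal/mol at B3LYP-D3(BJ)/def2-SVP and of 7.3 kcal/mol at B3LYP-D3(BJ)/def2-TZVP: a shift of +3.5 kcal/mol.

In this class, with 152 steps counted, the median shift is +4.0 kcal/mol, with eight of ten between +3.4 kcal/mol and +4.7 kcal/mol; among those counted, this step lies inside that span.

Given a further step of the class, add 4.0 kcal/mol to the value at B3LYP-D3(BJ)/def2-SVP, and the result estimates that step's reaction energy at B3LYP-D3(BJ)/def2-TZVP, allowing 0.7 kcal/mol (how far that span reaches from its median); it is the shift's spread that the margin measures: how near either level comes to the true value is another matter.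

Applied to this step, the rule turns 3.8 kcal/mol into 7.8 kcal/mol (plus 4.0 kcal/mol), where B3LYP-D3(BJ)/def2-TZVP gives 7.3 kcal/mol; the difference, 0.5 kcal/mol, is inside the margin. On the same geometries the more reliable ωB97M-V/def2-TZVP gives this step a reaction energy of -1.9 kcal/mol.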